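What sits on and next to the reacting atoms of this step, `N#C[C:3]1=[C:6](c2ccc(Br)cc2)[C@@H:1]2O[C@H:5]1[CH:4]=[CH:2]2>>N#C[C:3]#[C:6]c1ccc(Br)cc1.o1[cH:1][cH:2][cH:4][cH:5]1`? The carbon-carbon double bond between C3 and C6 carries the two substituents. C3 bears a cyano group, and C6 bears a bromophenyl group with the bromine para to the point of attachment. Neither of these two carbons carries a hydrogen. C1 and C5 are the bridgehead carbons, and each bears one hydrogen and the bridging oxygen. C2 and C4 each bear one hydrogen. The neighbour of C5 on the substituted side is the cyano-bearing C3, and the neighbour of C1 is the aryl-bearing C6.

As drawn, from left to right, this step is a retro-Diels-Alder loss of an alkyne from a 7-oxanorbornadiene to a furan.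

How are the atoms linked in the reactant? A six-membered carbon ring runs C1, C6, C3, C5, C4, C2 and back to C1, and the oxygen spans this ring from C1 to C5. The ring holds two carbon-carbon double bonds, C3-C6 and C2-C4.

Which bonds break? Two of them: C1-C6 and C5-C3. Each is a single bond from a bridgehead carbon to a carbon of the substituted double bond. No new bond forms between atoms that were apart. The oxygen stays bonded to C1 and to C5.

What becomes of the bonds that remain? C3-C6 rises to a triple bond, and this pair of carbons leaves as the alkyne, with the cyano group still on C3 and the bromophenyl group still on C6. C1-C2 rises to a double bond, and C4-C5 rises to a double bond. C2-C4 drops to a single bond when the furan is written with localised double bonds. The furan ring has five atoms: the oxygen and C1, C2, C4 and C5, each of these carbons with its one hydrogen.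

What does the step leave behind? One molecule gives two, and every atom of the reactant is found in one of them. The six-membered carbon ring is gone, and the cyano and bromophenyl groups are untouched as drawn.

Counted from the minimum at the reactant end of the path, the energies are electronic, at B3LYP-D3(BJ)/def2-SVP in the gas phase; how far a bond has come is measured by the share made of its change in Wiberg bond order from end to end of the path. This step's barrier is 33.0 kcal/mol and its reaction energy +7.3 kcal/mol. The saddle point in numbers: C1-C6 2.06 Å (bond order 0.44) and C5-C3 2.26 Å (bond order 0.32).

60%: so far, on the mean, the two breaking bonds have come at the saddle point; over 90 steps of the class, computed alike, the median is 60%, and the middle eight tenths run from 59% to 62%: this step lies at that median. Cut in two at their median reaction energy, +11.2 kcal/mol, these steps stand so: the less uphill half has its saddle points at a median of 60%, the other half at 61%: within a point of each other: in this class the two halves do not part; this step is of the less uphill half. Three classes, computed alike and ordered by their median reaction energies, each with that median and, behind it, the median of how far the bonds have come at its saddle points: 46 steps of the kind a 1,3-dipolar cycloaddition of a nitrile ylide to an alkyne: -91.5 kcal/mol, 16%; 434 steps of the kind a 1,3-dipolar cycloaddition of an azide to an alkene: -21.0 kcal/mol, 35%; this step's own class, 90 steps: +11.2 kcal/mol, 60%. In this step's class the bonds have come within 2 points of the class's median in eight of ten or more of the steps: so much to allow for on a next step of the class.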